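`C[S@@:9](=[O:1])[CH2:5][CH2:8]c1cccc(C#N)c1`

Reacting atoms, straight off the drawing: a methyl sulfoxide group sits on the methylene carbon C5, and the next carbon along, C8, is benzylic, attached to a phenyl ring with a cyano group meta to that attachment. The step as drawn is `C[S@@:9](=[O:1])[CH2:5][CH2:8]c1cccc(C#N)c1>>C[S:9][OH:1].N#Cc1cccc([CH:8]=[CH2:5])c1`. The step drawn here, read from left to right, is a sulfoxide syn elimination.

The left side is one molecule, `C[S@@:9](=[O:1])[CH2:5][CH2:8]c1cccc(C#N)c1`, with S9 drawn as a stereocentre and its oxygen O1 drawn on a double bond. The right side is two molecules. One is `C[S:9][OH:1]`, methanesulfenic acid, a small sulfur species in which O1 now carries the former H8. The other is `N#Cc1cccc([CH:8]=[CH2:5])c1`, a styrene with the cyano group still meta to the new vinyl unit, which is built from C8 and C5.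

New on the product side is H8-O1. Gone are H8-C8 and C5-S9: C8 gives up a hydrogen, C5 gives up its sulfur, and these two carbons are direct neighbours. C8-C5 rises to a double bond. On the sulfur side, the sulfur-oxygen link drawn double on the left is drawn single on the right, and the stereo mark at S9 is gone.

A reaction energy here is the product side's energy less the reactant side's, taken between the separate, relaxed molecules of the two sides; a single level serves throughout, B3LYP-D3(BJ)/def2-SVP in the gas phase, for geometries and harmonic frequencies too; throughout this class one molecule becomes two; each species counts as an ideal gas at 1 atm, 298.15 K. For this step the calculation gives a reaction energy of 11.4 kcal/mol in electronic energy and of -4.2 kcal/mol in free energy: its correction is -15.6 kcal/mol. The entropy term alone comes to -13.5 kcal/mol: two molecules move and turn freely where one did, and what was vibration is now free motion; the remaining -2.1 kcal/mol of the correction comes from zero-point energy and thermal enthalpy. Leaving the class aside and counting all 8,144 computed steps in which one molecule becomes two, none larger than 24 non-hydrogen atoms, the corrections centre on a median of -15.1 kcal/mol, with four in five between -17.1 kcal/mol and -13.3 kcal/mol; a step of an unknown class can go by this: take 15.1 kcal/mol off its electronic reaction energy, give or take 2.0 kcal/mol. The margin is too narrow for some kinds of splitting, though, which take off about 18 kcal/mol. The 93 steps counted for this class have their median correction at -15.5 kcal/mol, and four in five of the corrections lie between -17.1 kcal/mol and -14.4 kcal/mol; this step's own correction lies inside that range. With the class known, take 15.5 kcal/mol off a further step's electronic reaction energy to get the one in free energy, with a margin of 1.6 kcal/mol, as far as that range reaches from the median; both margins are on the correction between the two kinds of energy, neither on the level's own error. For this step the coarser estimate is -3.7 kcal/mol, the computed value -4.2 kcal/mol: 0.5 kcal/mol away, inside the coarser rule's margin of 2.0 kcal/mol. By the class's median, 11.4 kcal/mol less 15.5 kcal/mol, the estimate for this step is -4.1 kcal/mol: a gap of 0.1 kcal/mol to the computed -4.2 kcal/mol, inside the class's margin of 1.6 kcal/mol; of the two the class's rule lands nearer. Oxidised sulfur needs a larger basis than def2-SVP. With the geometries unchanged, a better level, ωB97M-V/def2-TZVP, gives this step an electronic reaction energy of +18.6 kcal/mol. In free energy that makes +3.0 kcal/mol, which is uphill, not downhill.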